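At the reactant end two molecules lie side by side: `O=[C:4]=[NH:5]` and `C[C:3](OO)([OH:7])[CH3:1]`. In the second, C3 carries two methyl groups, a hydroperoxy group and the hydroxyl oxygen O7, which holds H7. One of the methyl carbons is C1. In the other molecule, C4 stands between an oxygen and N5.

The products are `O=[C:4]([NH2:5])[CH3:1]` and `C[C:3](OO)=[O:7]`. Reading from one side to the other, the methyl carbon leaves C3 and ends on C4: C3-C1 breaks and C1-C4 forms. The hydrogen H7 leaves O7 and ends on N5: O7-H7 breaks and N5-H7 forms. As drawn, C3-O7 rises to a double bond and C4-N5 drops to a single bond. The reacting atoms C1, C4, N5, H7, O7 and C3 close a ring of six atoms at the transition state.

What is open? How do the four bonds stand along the way, where on the path does the transition state lie, how high is it, and do the bonds change in one go or in separate stages?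

Two conventions are needed for this walk. The level is B3LYP-D3(BJ)/def2-SVP in the gas phase and the energies are given in electronic energy, unless something else is named; a barrier is counted from the complex of the two partners. Also, by bond order is meant the Wiberg bond order in the IAO basis, by charge the IAO charge.

The place to look now is the methyl carbon C1 between its old partner C3 and its new partner C4, and H7 between O7 and N5. The calculation finds that at 26% of the stretch of the path in which the bonds change the electronic energy at B3LYP-D3(BJ)/def2-SVP in the gas phase is 42.2 kcal/mol above the complex of the two partners, with C1-C4 at 2.28 Å (bond order 0.09), N5-H7 at 1.69 Å (0.12), C3-C1 at 1.76 Å (0.87), O7-H7 at 0.99 Å (0.74).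

Where does the top of the path come? According to the computed path, the transition state comes at 54% of the stretch of the path in which the bonds change. How does that place look when the bonds themselves are the measure? Judged by how far the bond changes have come, the transition state is early.

How high is that top? The path's own level yields a barrier in electronic energy above the complex of the two partners at B3LYP-D3(BJ)/def2-SVP in the gas phase that comes to 63.6 kcal/mol. An energy at the second level on the same geometries comes out as a barrier in electronic energy above the complex of the two partners at ωB97M-V/def2-TZVP//B3LYP-D3(BJ)/def2-SVP in the gas phase that comes to 68.5 kcal/mol.

Which of the changes stands where at the top? For the carbon-carbon bond that is given up and the new bond to nitrogen, C3-C1 is further along than N5-H7 at the transition state. Set against the hydroxyl bond, C3-C1 is further along than O7-H7 at the transition state.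

Is the methyl shift a separate event from the hydrogen shift? On the shape of the whole, along the path the bonds change in one stage.

What remains is the product end, where the thing to look at is the methyl carbon at C4 and the hydrogen at N5, with C3 and O7 left in the other molecule. There, at 99% of the stretch of the path in which the bonds change the electronic energy at B3LYP-D3(BJ)/def2-SVP in the gas phase is 0.0 kcal/mol above the complex of the two partners, with C1-C4 at 1.57 Å (bond order 0.96), N5-H7 at 1.01 Å (0.84), C3-C1 at 2.48 Å (0.02), O7-H7 at 1.77 Å (0.07).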